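`CC/[CH:4]=[N+:8](/C)[CH2-:5].CO[C:3](C)=[CH2:2]`

Are C4-C3 and C5-C2 the bonds you have to make, and which bonds have to break? Read the reaction as drawn: `CC/[CH:4]=[N+:8](/C)[CH2-:5].CO[C:3](C)=[CH2:2]>>CC[C@H:4]1[N:8](C)[CH2:5][CH2:2][C@@:3]1(C)OC`. The step drawn here, read from left to right, is a 1,3-dipolar cycloaddition of an azomethine ylide to an alkene.

Yes: C4-C3 forms and C5-C2 forms, and no bond is drawn as breaking outright. C4-N8 drops to a single bond, and C3-C2 drops to a single bond. Who brings what? The azomethine ylide `[CH2-:5]/[N+:8](C)=[CH:4]\CC` has N8 between C4 and C5, with a formal positive charge on N8 and a formal negative charge on C5. N8 carries a methyl group, C4 carries an ethyl group and one hydrogen, and C5 is a methylene end. The alkene `[CH2:2]=[C:3](C)OC` has a methylene end at C2, and C3 carries a methoxy group and a methyl group. What do you get? The product `CC[C@H:4]1[N:8](C)[CH2:5][CH2:2][C@@:3]1(C)OC` is a neutral ring of five atoms, C4, N8, C5, C2 and C3, with stereocentres at C3 and C4 as drawn. The transition state is endo, with the methyl group on the alkene as the reference group.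

Nothing was optimised in a solvent model: the gas-phase geometries are kept, and the energy in such a model is computed on them as they are; the barriers told here are electronic energies, all at B3LYP-D3(BJ)/def2-SVP; a barrier is counted from the separated molecules. In the gas phase this step's barrier is 5.4 kcal/mol; in a conductor-like polarizable continuum model of toluene it is 6.4 kcal/mol: a change of +1.0 kcal/mol. In the class as counted, 112 steps, the median of the shifts is +1.3 kcal/mol, and +1.0 kcal/mol to +1.9 kcal/mol is the span of eight in ten; this step belongs to those counted and lies at the lower edge of that span. As for a further step of this class, the barrier in the gas phase plus 1.3 kcal/mol serves as the estimate of the one in the conductor-like model of toluene; the margin that goes with the estimate is 0.6 kcal/mol, the span's greatest distance from the median; the margin takes up the spread of the shift: how near a continuum model comes to a real solvent is another matter. Carried out on this step, the rule gives 5.4 kcal/mol plus 1.3 kcal/mol, that is 6.7 kcal/mol, and the calculation in the conductor-like model of toluene has 6.4 kcal/mol; the gap, 0.3 kcal/mol, lies inside the margin; with nothing added the gap would be 1.0 kcal/mol.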